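`FC(F)[C:5]#[N+:3][S-:7].CN(C)[C:1]#[N:4]`

A difluoromethyl group sits on C5 and a dimethylamino group on C1 in the reaction as drawn: `FC(F)[C:5]#[N+:3][S-:7].CN(C)[C:1]#[N:4]>>CN(C)[c:1]1[s:7][n:3][c:5](C(F)F)[n:4]1`.

The step drawn here, read from left to right, is a 1,3-dipolar cycloaddition of a nitrile sulfide to a nitrile.

What are the two molecules on the left? One is `FC(F)[C:5]#[N+:3][S-:7]`, a chain of C5, N3 and S7, with a formal positive charge on N3 and a formal negative charge on S7. The other is `CN(C)[C:1]#[N:4]`, the nitrile, in which C1 links the dimethylamino nitrogen to N4. S7 and N4 are terminal atoms, each with one bonded neighbour.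

What stands on the right? The product is `CN(C)c1nc(C(F)F)ns1`, a neutral molecule built on a five-membered ring of one sulfur, two nitrogens and two carbons.

Which bonds are new? Two bonds form. C5-N4 joins the carbon of the nitrile sulfide to the nitrogen of the nitrile, and S7-C1 joins the sulfur of the nitrile sulfide to the carbon of the nitrile.

Which bonds are gone? No bond breaks. The triple bonds C5-N3 and N4-C1 of the left side are ring bonds on the right, and the formal charges on N3 and S7 are gone.

The geometries come from B3LYP-D3(BJ)/def2-SVP and stay the same at both levels; a reaction energy is the difference between the separate, relaxed molecules of the two sides; all energies are electronic energies in the gas phase. At B3LYP/def2-SVP this step's reaction energy is -61.4 kcal/mol; at B3LYP-D3(BJ)/def2-SVP it is -68.1 kcal/mol: a shift of -6.7 kcal/mol. For this class (61 counted steps), the median shift is -7.0 kcal/mol, with eight of ten between -7.8 kcal/mol and -5.9 kcal/mol; this step, one of those counted, lies inside that span. On a further step of the class, take 7.0 kcal/mol off the value at B3LYP/def2-SVP, and the result estimates its reaction energy at B3LYP-D3(BJ)/def2-SVP; the margin is 1.1 kcal/mol, that span's farthest reach from its median; the margin tells how well the one level can stand in for the other in this class, not how accurate either is. This step by the rule: -61.4 kcal/mol less 7.0 kcal/mol comes to -68.4 kcal/mol, where B3LYP-D3(BJ)/def2-SVP gives -68.1 kcal/mol; 0.3 kcal/mol apart, inside the margin.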